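`C[C:3](=O)[C@:5]1(C)[CH:9]=[CH:8][C:2](c2ccc(F)cc2)=[CH:4]1`

One bond to make, C3-C9, and one to break, C3-C5, in this reaction: `C[C:3](=O)[C@:5]1(C)[CH:9]=[CH:8][C:2](c2ccc(F)cc2)=[CH:4]1>>C[C:3](=O)[C@H:9]1[C:5](C)=[CH:4][C:2](c2ccc(F)cc2)=[CH:8]1`. The step drawn here, read from left to right, is a [1,5]-sigmatropic shift of an acyl group around a cyclopentadiene ring. Note to self: get the atoms straight from the drawing. The reactant has a five-membered all-carbon ring, running C5, C9, C8, C2, C4 and back to C5. C5 is the one saturated ring carbon and a stereocentre. It has four carbon neighbours: C9 and C4 in the ring, a methyl group, and the acetyl group, attached through its carbonyl carbon C3. The two ring double bonds are C9-C8 and C2-C4, linked by the single bond C8-C2. C2 bears a para-fluorophenyl group. C4, C8 and C9 each bear one hydrogen.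

Now the changes. The acetyl group moves from C5 to C9, the ring neighbour of C5, and C3 remains its point of attachment. C3-C5 breaks and C3-C9 forms. Around the ring, C9-C8 drops to a single bond and C2-C4 drops to a single bond. C5-C4 rises to a double bond and C8-C2 rises to a double bond. Reactant and product are isomers, and no hydrogen changes its carbon.

What is new in the product: the ring double bonds are C5-C4 and C8-C2, and C9 is the saturated ring carbon and the stereocentre, bearing the acetyl group and its hydrogen. C5 is left with the methyl group as its one substituent outside the ring. Geometries from B3LYP-D3(BJ)/def2-SVP; on them electronic energies in the gas phase, barriers from the reactant at its lowest located minimum. The barrier of this step: 18.9 kcal/mol at B3LYP/def2-SVP; 18.9 kcal/mol at B3LYP-D3(BJ)/def2-SVP; the move, 0.0 kcal/mol. The class's own record, 60 steps computed alike: a median move of +0.3 kcal/mol, eight of ten from -0.4 kcal/mol to +1.2 kcal/mol: this step lies inside that span. The class's median move, +0.3 kcal/mol, is small: what counts on a next step of this class computed alike is the allowance: the barrier at B3LYP/def2-SVP with the median added came within 0.9 kcal/mol of the barrier at B3LYP-D3(BJ)/def2-SVP in eight of ten or more of these steps. Held against this step: the sum, 19.2 kcal/mol, lies 0.3 kcal/mol from the barrier at B3LYP-D3(BJ)/def2-SVP, 18.9 kcal/mol: inside the allowance.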